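Two paths open from one starting structure, `CCOC(=O)[CH2:3][C:9](C)([CH3:6])[N+:5](=[O:10])[O-:8]`. In it C9 carries the nitro group and two methyl groups, and its fourth bond goes to C3, the methylene carbon next to the ester group. Both paths break C9-N5 and pass a hydrogen to O8 of the nitro group, and both deliver `O=NO`. What differs is the carbon that gives up this hydrogen. On the methylene hydrogen path, drawn as `CCOC(=O)[CH2:3][C:9](C)(C)[N+:5](=[O:10])[O-:8]>>CCOC(=O)[CH:3]=[C:9](C)C.[N:5](=[O:10])[OH:8]`, H3 comes from C3: H3-C3 breaks, H3-O8 forms, and C3-C9 rises to a double bond, which gives `CCOC(=O)C=C(C)C`, with the new double bond next to the ester group. On the methyl hydrogen path, drawn as `CCOC(=O)C[C:9](C)([CH3:6])[N+:5](=[O:10])[O-:8]>>CCOC(=O)C[C:9](C)=[CH2:6].[N:5](=[O:10])[OH:8]`, H6 comes from C6, one of the two methyl carbons on C9: H6-C6 breaks, H6-O8 forms, and C6-C9 rises to a double bond, which gives `C=C(C)CC(=O)OCC`, where C3 stays a methylene carbon between the new double bond and the ester group. In each path one bond forms and two break. How far has each of these bonds come at its transition state? How high is each barrier above the shared reactant? And in what do the two transition states differ?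

Charges are IAO charges and bond orders are Wiberg bond orders in the IAO basis, at B3LYP-D3(BJ)/def2-SVP. The methylene hydrogen path comes up for inspection here. H3-C3 has covered 63% of the way to its product bond order at the transition state of the methylene hydrogen path, and H3-O8 has covered 58% of the way to its product bond order. For the bond to nitrogen, C9-N5 has covered 65% of the way to its product bond order, and C9-N5 and H3-C3 are about equally far along at the transition state of the methylene hydrogen path. This transition state has the s-cis shape, with the oxygen of the non-reacting carbonyl group on the same side of its bond to C3 as the forming double bond C3-C9. The methyl hydrogen path comes next. H6-C6 has covered 59% of the way to its product bond order at the transition state of the methyl hydrogen path, and H6-O8 has covered 54% of the way to its product bond order. H6-C6 and H6-O8 are about equally far along at the transition state of the methyl hydrogen path. For the bond to nitrogen, C9-N5 has covered 76% of the way to its product bond order at the transition state of the methyl hydrogen path. Along the reaction coordinate, the transition state is late in both paths.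

How high are the two barriers? The setting, unless another is named: electronic energy, ωB97M-V/def2-TZVP//B3LYP-D3(BJ)/def2-SVP, the gas phase, with a barrier measured from the reactant at its lowest located minimum. The calculation finds that from the methylene hydrogen path to the methyl hydrogen path the barrier in electronic energy above the reactant at its lowest located minimum at ωB97M-V/def2-TZVP//B3LYP-D3(BJ)/def2-SVP in the gas phase goes up by 4.2 kcal/mol, from 42.3 kcal/mol to 46.5 kcal/mol. Between the two, the methylene hydrogen path is favoured over the methyl hydrogen path, of the paths computed. A second pair of barriers comes with the geometries themselves: the barrier in electronic energy above the reactant at its lowest located minimum at B3LYP-D3(BJ)/def2-SVP in the gas phase on the methyl hydrogen path, 44.0 kcal/mol, is higher than that on the methylene hydrogen path, 38.9 kcal/mol. The step as a whole has its own energy: the reaction energy in electronic energy between the separate, relaxed molecules of the two sides at ωB97M-V/def2-TZVP//B3LYP-D3(BJ)/def2-SVP in the gas phase on the methyl hydrogen path, 23.3 kcal/mol, is higher than that on the methylene hydrogen path, 19.7 kcal/mol.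

What sets the two transition states apart? The two paths are about the same in the charge on C9 and the charge on O8, all at the transition state. The nitrogen atom is a different matter: the charge on N5 at the transition state of the methyl hydrogen path, 0.27 e, is more negative than that at the transition state of the methylene hydrogen path, 0.32 e. At the carbon that gives up the hydrogen, and on the hydrogen itself, the calculation assigns a charge of -0.37 e on C3 at the transition state of the methylene hydrogen path and a charge of 0.30 e on H3. The partner atoms on the rival path carry a charge of -0.45 e on C6 at the transition state of the methyl hydrogen path and a charge of 0.28 e on H6. Now the bond to nitrogen: the share of its change in bond order that C9-N5 has made at the transition state of the methyl hydrogen path, 76%, is larger than that at the transition state of the methylene hydrogen path, 65%. Does the barrier go along with how far C9-N5 has come at the transition state?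

In this pair the lower barrier in electronic energy above the reactant at its lowest located minimum at ωB97M-V/def2-TZVP//B3LYP-D3(BJ)/def2-SVP in the gas phase goes with the smaller share of its change in bond order that C9-N5 has made at the transition state.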